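The forecaster could see the structures, the bonds that change, the level and the medium. It could see no number of the calculation.

The reaction as drawn is `c1cc(ccc1-c1c(c[nH]n1)[CH:6]=[O:2])F.O=[C:7]([OH:8])[C@H]1[N:11](CCC1)/[CH:4]=[CH:3]/C>>C1CC[C@@H]([C:7]([O-:8])=O)/[N+:11]1=[CH:4]/[C@@H:3](C)[C@H:6](c1c(n[nH]c1)-c1ccc(F)cc1)[OH:2]`. The substrate carries its aldehyde group on a pyrazole ring, and a fluorophenyl group stands on the neighbouring ring carbon. The nitrogen of the propanal proline enamine is part of a saturated ring of five atoms. A carboxylic acid group sits on that ring, with H8 on O8. C6-C3 forms, O2-H8 forms and H8-O8 breaks. C4-C3 turns into a single bond, N11-C4 becomes double and O2-C6 becomes a single bond. In the product, N11 bears a formal positive charge and O8 a formal negative charge. The change drawn is an addition of a proline enamine to an aldehyde.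

How high should the barrier be? The forecaster pictured a cyclic transition state. It reasoned that the acid would hand H8 to O2 within that ring. It expected the pyrazole ring to donate into the carbonyl group. That donation should make the aldehyde a poorer electrophile and should raise the barrier slightly. The forecaster reasoned that strong contact between the two partners at the saddle point would offset a share of the barrier.

Where should H8 sit? The forecaster expected C6-C3 to be substantially formed at the transition state. O2 should then be strongly basic, and it should be more basic than the carboxylate. The forecaster expected H8 near the middle of the two oxygens, slightly past the midpoint toward O2. H8-O8 should be clearly stretched, and O2-H8 should be the shorter of the two.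

Now the calculation. The source of the structures and energies is the neural network potential OrbMol v2. The zero is the isolated molecules, with gas-phase electronic energy. The step as a whole carries a reaction energy that comes to -11.0 kcal/mol between the separate, relaxed molecules of both sides. How high is the saddle point? The climb comes out as a barrier of 2.0 kcal/mol. The blind forecast of 7.0 kcal/mol for the barrier came out 5.0 kcal/mol too high. The barrier rests on a single initial conformer.

The bond orders are Wiberg values, by GFN2-xTB. How far have the bonds between the heavy atoms come at the transition state? The computed structure shows C6-C3 of length 1.93 Å at the saddle, with a bond order of 0.46 for C6-C3. The product has C6-C3 at 1.57 Å at the path's end. The enamine part of the saddle point shows a bond order of 1.32 for C4-C3 at the saddle and a bond order of 1.45 for N11-C4. The carbonyl group of the substrate has a bond order of 1.37 for O2-C6, and the acid group has a bond order of 1.26 for O8-C7.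

Where is H8 in the transition structure? The reactant has H8-O8 measuring 0.98 Å at the reactant end. The saddle point shows H8-O8 at 1.07 Å in the transition state, with a bond order of 0.60 for H8-O8. The forecast of 1.24 Å for H8-O8 was 0.17 Å too long.

On the side of O2, the product has O2-H8 of length 0.99 Å at the end of the path. The saddle point shows O2-H8 at 1.39 Å in the transition state, with a bond order of 0.23 for O2-H8. The forecast of 1.17 Å for O2-H8 was 0.22 Å too short. The potential was built to copy ωB97M-V with def2-TZVPD. The energy of the saddle point was lowered by three tenths of a kcal/mol, a correction fitted to DFT on steps of this kind. Electronic energies contain no zero-point energy, and a hydrogen moves in this step.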